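One bond has to be made and one broken in `Brc1ccc(-c2cc[c:8]([N+:3]#[C-:5])cc2)cc1>>Brc1ccc(-c2cc[c:8]([C:5]#[N:3])cc2)cc1`: C8-C5 forms and C8-N3 breaks. The step drawn here, read from left to right, is a rearrangement of an isocyanide to a nitrile. The reactant `[C-:5]#[N+:3][c:8]1ccc(-c2ccc(Br)cc2)cc1` is a biphenyl: two six-membered benzene rings joined by a single carbon-carbon bond. One ring carries a bromine atom para to the ring junction. The other ring carries the isocyano group, also para to the junction, and C8 is the ring carbon that bears this group. Within the group, N3 is the atom attached to the ring; it is bonded to C8 and to C5. C5 is the terminal atom, joined to N3 by a triple bond and bonded to no other atom. As drawn, N3 carries a formal positive charge and C5 a formal negative charge, and the molecule as a whole is neutral. C8 has two ring carbons as neighbours, and these two ring bonds are drawn on both sides of the arrow. The reacting atoms are three: C8, N3 and C5. A triple bond between N3 and C5 also stands on both sides of the arrow, as do the carbon framework of the two rings, the bromine atom on its carbon and every hydrogen on its carbon. Reactant and product are isomers: one molecule enters, one molecule leaves, and the atoms are the same. In the product `[N:3]#[C:5][c:8]1ccc(-c2ccc(Br)cc2)cc1` the new bond joins C8 to C5, and C5 now bears the ring carbon C8 and the triple bond to N3. N3 is now the terminal atom, bonded to C5 alone, and the structure carries no formal charges. Both barriers count from the reactant at its lowest located minimum, at B3LYP-D3(BJ)/def2-SVP, with geometries and harmonic frequencies of that level, as an ideal gas at 298.15 K and 1 atm; in this class one molecule passes through the saddle point. From electronic to Gibbs free energy a barrier adds three changes: zero-point energy, thermal enthalpy, and entropy times minus the temperature. This reaction's barrier: 42.0 kcal/mol in electronic energy, 40.1 kcal/mol in free energy; the correction is -1.9 kcal/mol. One molecule keeps its translation and nearly all its rotation: the entropy term alone comes to -0.1 kcal/mol. Four in five of 192 counted reactions of the class show a correction from -1.9 kcal/mol to -1.3 kcal/mol, median -1.5 kcal/mol; here it lies at the lower end of that range. A margin of 0.4 kcal/mol around the electronic barrier less 1.5 kcal/mol took in at least four in five of these reactions: keep it for a further reaction. What the median correction gives here, 40.5 kcal/mol, misses the computed 40.1 kcal/mol by 0.4 kcal/mol: inside the margin.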